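In `C[N+:1](C)(C)[N-:3][C:5](=[O:9])[CH2:8]c1ccccc1F>>C[N:1](C)C.Fc1ccccc1[CH2:8][N:3]=[C:5]=[O:9]`, three methyl groups sit on N1, which bears a formal positive charge, and N1 is bonded to N3, which bears a formal negative charge. N3 has one further partner, the carbonyl carbon C5, and C5 carries O9 as its doubly bonded oxygen and the methylene carbon C8 as its third neighbour. Besides C5, C8 carries two hydrogens and a benzene ring, and that ring has a fluorine on the carbon next to the point of attachment. The step drawn here, read from left to right, is a Curtius-type rearrangement of an N-acyl aminimide, the carbon group passing from the acyl carbon to nitrogen as the tertiary amine leaves. The left side of the equation holds one molecule, overall neutral through its two opposite formal charges. The right side holds two molecules, neither with a formal charge. One is trimethylamine, in which N1 is bonded to its three methyl groups alone. The other is an isocyanate, in which N3 is bonded to C8 and C5, and C5 has N3 and O9 as its two partners, with a double bond to each. C8-N3 forms as the new bond between the benzylic carbon and nitrogen. C8-C5 breaks, which parts the methylene carbon from the carbonyl carbon. N3-N1 breaks, which frees the amine. C5-N3, drawn single on the left, rises to a double bond.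

Each reaction energy is taken between the separate, relaxed molecules of the two sides; electronic energies in the gas phase are used throughout; both levels are run on one set of geometries, from B3LYP-D3(BJ)/def2-SVP. For this step the calculation gives a reaction energy of -15.5 kcal/mol at B3LYP-D3(BJ)/def2-SVP and of -12.9 kcal/mol at ωB97M-V/def2-TZVP: the reaction energy shifts by +2.6 kcal/mol. For this class (33 counted steps), the median shift is +3.1 kcal/mol and eight of ten fall between +2.3 kcal/mol and +3.3 kcal/mol; among those counted, this step lies inside that span. As to a further step of the class, the reaction energy at ωB97M-V/def2-TZVP is estimated as the one at B3LYP-D3(BJ)/def2-SVP plus 3.1 kcal/mol, with a margin of 0.8 kcal/mol (how far that span reaches from its median); the margin is on the shift between the two levels alone, not on how accurate either level is. Applied to this step, the rule turns -15.5 kcal/mol into -12.4 kcal/mol (plus 3.1 kcal/mol); the calculation at ωB97M-V/def2-TZVP has -12.9 kcal/mol, 0.5 kcal/mol away, inside the margin; if the 3.1 kcal/mol is left out, the gap comes to 2.6 kcal/mol.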